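Which groups sit on the reacting atoms? The step is drawn as `C[S:6][O:7][C:4](C)(C)[C:8]#[C:5]c1ccco1>>C[S@:6](=[O:7])[C:5](c1ccco1)=[C:8]=[C:4](C)C`. C4 carries two methyl groups and is bonded to O7, and S6 carries a methyl group and is bonded to O7. C5 carries a furan ring and is triple-bonded to C8, which is bonded to C4. What has to change? C5-S6 forms and C4-O7 breaks, and at the transition state the reacting atoms form a ring of five atoms.

As drawn, from left to right, this step is a [2,3]-sigmatropic rearrangement of a propargylic sulfenate to an allenyl sulfoxide.

What might be inferred from the structures alone? The forecaster reasoned that the two methyl groups on C4 would weaken the C4-O7 bond and lower the barrier. The furan ring on C5 should stabilise the partial charge developing there as S6 bonds. The forecaster argued that the strong sulfoxide double bond and the new carbon-sulfur bond should outweigh the weak single bonds lost. It expected some cost from turning the alkyne into an allene, and it expected a clearly downhill reaction.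

A sceptic first asks what exactly is being counted. Here the level is ωB97M-V/def2-TZVP//B3LYP-D3(BJ)/def2-SVP in the gas phase, energies are told in electronic energy and a barrier is measured from the minimum at the reactant end of the path, save where something else is named. The climb to the saddle point comes out as a barrier of 20.9 kcal/mol above the minimum at the reactant end of the path, in electronic energy at ωB97M-V/def2-TZVP//B3LYP-D3(BJ)/def2-SVP in the gas phase. The blind forecast of 17.0 kcal/mol for the barrier in electronic energy above the minimum at the reactant end of the path at ωB97M-V/def2-TZVP//B3LYP-D3(BJ)/def2-SVP in the gas phase came out 3.9 kcal/mol too low.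

Is bare electronic energy the right quantity to quote? With vibrations included, the climb stands at a barrier of 19.5 kcal/mol above the minimum at the reactant end of the path, in electronic energy with zero-point energy at ωB97M-V/def2-TZVP//B3LYP-D3(BJ)/def2-SVP in the gas phase. Enthalpy comes next, with a barrier of 19.3 kcal/mol above the minimum at the reactant end of the path, in enthalpy at ωB97M-V/def2-TZVP//B3LYP-D3(BJ)/def2-SVP in the gas phase. The free energy of activation is the gap in free energy between the saddle point and the reactant minimum, the quantity that enters a rate. The harmonic treatment gives a barrier of 20.2 kcal/mol above the minimum at the reactant end of the path, in free energy (harmonic, 1 atm) at ωB97M-V/def2-TZVP//B3LYP-D3(BJ)/def2-SVP in the gas phase. With the low modes handled after Grimme, the calculation has a barrier of 19.7 kcal/mol above the minimum at the reactant end of the path, in free energy (low modes after Grimme, 1 atm) at ωB97M-V/def2-TZVP//B3LYP-D3(BJ)/def2-SVP in the gas phase. What does the standard state do? The harmonic figure becomes a barrier of 20.2 kcal/mol above the minimum at the reactant end of the path, in free energy (harmonic, 1 M) at ωB97M-V/def2-TZVP//B3LYP-D3(BJ)/def2-SVP in the gas phase. The Grimme figure becomes a barrier of 19.7 kcal/mol above the minimum at the reactant end of the path, in free energy (low modes after Grimme, 1 M) at ωB97M-V/def2-TZVP//B3LYP-D3(BJ)/def2-SVP in the gas phase.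

What happens if the method changes while the structures stay put? With the saddle point and the minima on both sides kept as optimised at B3LYP-D3(BJ)/def2-SVP, the barrier in electronic energy above the minimum at the reactant end of the path in the gas phase comes to 18.2 kcal/mol at B3LYP-D3(BJ)/def2-SVP, 17.0 kcal/mol at B3LYP-D3(BJ)/6-31G(d), 26.1 kcal/mol at M06-2X/6-31G(d), 22.6 kcal/mol at M06-2X/def2-TZVP and 20.9 kcal/mol at ωB97M-V/def2-TZVP. How far does each change move the number from its starting value? For the first, going from B3LYP-D3(BJ)/def2-SVP to B3LYP-D3(BJ)/6-31G(d)//B3LYP-D3(BJ)/def2-SVP, in electronic energy in the gas phase, lowers the barrier, counted from the minimum at the reactant end of the path, by 1.2 kcal/mol. Next, going from B3LYP-D3(BJ)/def2-SVP to M06-2X/6-31G(d)//B3LYP-D3(BJ)/def2-SVP, in electronic energy in the gas phase, raises the barrier, counted from the minimum at the reactant end of the path, by 7.9 kcal/mol. Then going from B3LYP-D3(BJ)/def2-SVP to M06-2X/def2-TZVP//B3LYP-D3(BJ)/def2-SVP, in electronic energy in the gas phase, raises the barrier, counted from the minimum at the reactant end of the path, by 4.4 kcal/mol.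

What of a surrounding medium? At B3LYP-D3(BJ)/def2-SVP, in electronic energy, a conductor-like polarizable continuum model of acetonitrile in place of the gas phase moves the barrier, counted from the minimum at the reactant end of the path, by 0.1 kcal/mol: the two values count as about the same. Likewise, at B3LYP-D3(BJ)/def2-SVP, in electronic energy, the SMD (solvation model based on density) continuum model of acetonitrile in place of the gas phase moves the barrier, counted from the minimum at the reactant end of the path, by 0.1 kcal/mol: the two values count as about the same. The second solvent comes next: at B3LYP-D3(BJ)/def2-SVP, in electronic energy, a conductor-like polarizable continuum model of toluene in place of the gas phase moves the barrier, counted from the minimum at the reactant end of the path, by 0.1 kcal/mol: the two values count as about the same. Lastly, at B3LYP-D3(BJ)/def2-SVP, in electronic energy, the SMD (solvation model based on density) continuum model of toluene in place of the gas phase moves the barrier, counted from the minimum at the reactant end of the path, by 0.2 kcal/mol: the two values count as about the same.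

Where does the step lead? The calculation has a reaction energy that comes to 7.0 kcal/mol between the minima at the two ends of the path, in electronic energy at B3LYP-D3(BJ)/def2-SVP in the gas phase. The step closes with a reaction energy that comes to -1.1 kcal/mol between the minima at the two ends of the path, in electronic energy at ωB97M-V/def2-TZVP//B3LYP-D3(BJ)/def2-SVP in the gas phase. The blind forecast of -22.0 kcal/mol for the reaction energy in electronic energy between the minima at the two ends of the path at ωB97M-V/def2-TZVP//B3LYP-D3(BJ)/def2-SVP in the gas phase came out 20.9 kcal/mol too low.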